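Put yourself in the forecaster's chair. You see the structures of the two reactants and of the product, and you are told which bonds change; you see no number from any calculation. Here is what lay on the desk: `c1c[c:1]([cH:3][cH:2]c1C1=COc2c(C1)ccc(O)c2O)O.F[C:9](F)F>>Oc1ccc2c(OC=C(C2)C2=CC=[C:1]([C@H:3]([CH:2]2)[C:9](F)(F)F)O)c1O`. What happens here is an attack of a small carbon radical at a ring carbon of a six-membered aromatic ring.

Read the labels with me. C9 is the carbon with the three fluorines. C3 is a carbon of the six-membered ring, with C1 on one side and C2 on the other, and C1 carries the hydroxyl group. Which bond is new? C3-C9 forms, and in the product C3 bears the trifluoromethyl group and a hydrogen. C3-C2 and C1-C3 each drop to a single bond in the drawn product.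

What would you say about the barrier from this alone? The forecaster reasoned that the trifluoromethyl radical is reactive and electron-poor, and that the new carbon-carbon bond is strong. It concluded that the step should be clearly exothermic, and that the transition state should come early. The forecaster expected the hydroxyl group on C1 to raise the electron density at C3, and polar charge transfer from the ring to the radical should ease the climb further. The forecaster expected very little electronic barrier. Entropy should then dominate the free energy barrier, since two separated species become one. And how long should the forming bond be? The forecaster reasoned that an early transition state should leave C3-C9 well beyond its length in the product.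

Now to the calculation, and to the height of the climb. The measure is gas-phase free energy (1 atm, 298 K, Grimme's treatment of low modes), from the separated molecules. A neural network potential named OrbMol v2 provided both geometries and energies. For this step the calculation yields a barrier of 14.1 kcal/mol. The blind guess of 10.0 kcal/mol for the barrier was 4.1 kcal/mol too low. The balance of the whole step comes out as a reaction energy of -10.5 kcal/mol between the separate, relaxed molecules of both sides. The path was traced from one starting conformer.

What about the ring around C3? Here you meet C3-C2 at 1.38 Å at the path's reactant end and C1-C3 at 1.39 Å in the path's first minimum. Next stand C3-C2 at 1.41 Å at the saddle and C1-C3 at 1.41 Å at the saddle. Beside these come C3-C2 at 1.50 Å at the end of the path and C1-C3 at 1.49 Å at the product end.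

And the new bond itself? The computation returns a C3-C9 length of 1.54 Å at the product end of the path. Against that stands C3-C9 at 2.21 Å at the saddle point. The forecast of 2.35 Å for C3-C9 ended up 0.14 Å too long. The potential stands in for ωB97M-V with def2-TZVPD. The energy of the separated reactants was raised by four tenths of a kcal/mol, to agree with DFT on steps of this kind.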